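A ring waiting to close: that was the first thought on seeing `CCC/[C:9]([N:5]=[N+:4]=[N-:2])=[N:3]\C>>CCC[c:9]1[n:5][n:4][n:2][n:3]1C`. The step drawn here, read from left to right, is an azide-tetrazole ring closure.

Read the left side atom by atom. C9 carries the propyl chain and is double-bonded to N3, which carries the methyl group. The azide hangs on C9 through N5, runs on through N4 and ends at N2, the terminal nitrogen. On the drawing, N3-N2 is the one bond that forms, and no bond breaks. That new bond closes the ring of `CCCc1nnnn1C`, with the propyl chain on the ring carbon and the methyl group on the ring nitrogen next to it.

The forecaster pictured the lone pair on N3 attacking N2 and the azide bending to accept it. The forecaster reasoned that the cost would lie mostly in bending the azide and in bringing N2 within reach of N3. It reasoned that the finished ring would supply a strong driving force, and that the azide bending would still impose a real barrier. It expected that balance to set the height of the climb. For the geometry it expected the new nitrogen-nitrogen bond to be still long at the saddle point, with the electrons shifting in concert and the ring only partly formed. The forecaster concluded that the transition state would be central.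

Now to what the calculation has. For all of the energies, the level is ωB97M-V/def2-TZVP//B3LYP-D3(BJ)/def2-SVP in the gas phase and the energies are given in free energy (harmonic, 1 M), unless something else is named; a barrier is counted from the minimum at the reactant end of the path. Over the whole step the calculation gives a reaction energy of -20.5 kcal/mol in free energy (harmonic, 1 M) between the minima at the two ends of the path at ωB97M-V/def2-TZVP//B3LYP-D3(BJ)/def2-SVP in the gas phase. The path runs in one stage. The climb comes out as a barrier of 13.7 kcal/mol in free energy (harmonic, 1 M) above the minimum at the reactant end of the path at ωB97M-V/def2-TZVP//B3LYP-D3(BJ)/def2-SVP in the gas phase. The blind forecast of 18.0 kcal/mol for the barrier in free energy (harmonic, 1 M) above the minimum at the reactant end of the path at ωB97M-V/def2-TZVP//B3LYP-D3(BJ)/def2-SVP in the gas phase came out 4.3 kcal/mol too high.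

The next thing a chemist wants is the length of the bond being made. The optimised structures have an N3-N2 distance of 1.35 Å at the product end of the path and an N3-N2 distance of 2.18 Å at the transition state. The forecast of 2.12 Å for N3-N2 came out 0.06 Å too short, which counts as a hit.

Lengths tell a chemist part of the story; for the rest, by bond order is meant the Wiberg bond order in the IAO basis, by charge the IAO charge, at B3LYP-D3(BJ)/def2-SVP. At one end of the new bond sit a charge of -0.32 e on N3 at the reactant end of the path and a charge of -0.25 e on N3 at the transition state. At the other end stand a charge of -0.14 e on N2 at the reactant end of the path and a charge of -0.08 e on N2 at the transition state. Around the ring the calculation finds an N3-N2 bond order of 0.33, a C9-N5 bond order of 1.11 and an N3-C9 bond order of 1.75. Along the azide chain stands an N4-N2 bond order of 2.21. N3-N2 has covered 24% of the way to its product bond order. The blind forecast that the transition state would be central does not hold: the saddle point is early.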